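`CC[C:2]1=[CH:5][C@H:1]2[CH2:6][CH2:3][C@@H:4]1[C:11](C#N)=[C:9]2C#N`

Notes to self on this one. Start from what is drawn. The ethyl group sits on C2, and C2 is bonded to the bridgehead C4. One cyano group sits on C11, also bonded to C4, and another sits on C9, bonded to the other bridgehead, C1. C5 carries a hydrogen and links C2 to C1. The two methylene carbons C3 and C6 form the bridge between C4 and C1. The step as drawn is `CC[C:2]1=[CH:5][C@H:1]2[CH2:6][CH2:3][C@@H:4]1[C:11](C#N)=[C:9]2C#N>>CC[c:2]1[cH:5][cH:1][c:9](C#N)[c:11](C#N)[cH:4]1.[CH2:6]=[CH2:3]`. The step drawn here, read from left to right, is a retro-Diels-Alder loss of an alkene from a bicyclooctadiene to an arene. Two bonds break, C1-C6 and C4-C3, and C3-C6 rises to a double bond in the alkene that leaves.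

The forecaster reasoned that gaining the arene would be a powerful driving force. It expected the barrier to lie noticeably below that of an alkene loss from a bicyclic diene that gains no arene. The forecaster assumed that the cyano groups on C9 and C11 would stabilize the ring as it flattened. The forecaster reasoned from this to a number for the barrier. The two bridgeheads should be nearly equivalent, and the ethyl group should tip the balance. The forecaster reasoned, mistakenly, that radical or allylic character at C4 would spread better onto C2 (C2 is the middle carbon of that allyl unit, so such character spreads onto C5 instead). It expected C4-C3 to lengthen slightly ahead of C1-C6. Bond breaking should be well advanced at the saddle point, and the ring should still be short of planar. The forecaster concluded that the transition state would be central. The path was expected to run in one stage, with no intermediate or shoulder on the way to the products.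

What follows is electronic energy at B3LYP-D3(BJ)/def2-SVP in the gas phase wherever nothing else is named, with each barrier counted from the minimum at the reactant end of the path. Charges are IAO charges and bond orders are Wiberg bond orders in the IAO basis. The atoms to watch along the path are C1, C6, C4 and C3. 1% into the stretch of the path in which the bonds change, the electronic energy at B3LYP-D3(BJ)/def2-SVP in the gas phase stands at 6.0 kcal/mol above the minimum at the reactant end of the path; C1-C6 is 1.68 Å long (bond order 0.90), C4-C3 is 1.66 Å long (0.91).

Where does the transition state lie? The transition state lies at 46% of the stretch of the path in which the bonds change. How far have the two breaking bonds gone there? The blind forecast that the transition state would be central holds: the two breaking bonds have made 52% of their change in bond order at the transition state, on average: by that measure (under 40% early, over 60% late) it is central; where it lies on the way, in per cent of the stretch, is another measure.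

The calculation puts the step at a 37.1 kcal/mol barrier in electronic energy above the minimum at the reactant end of the path at ωB97M-V/def2-TZVP//B3LYP-D3(BJ)/def2-SVP in the gas phase. Beside it stands a 31.2 kcal/mol barrier in electronic energy above the minimum at the reactant end of the path at B3LYP-D3(BJ)/def2-SVP in the gas phase. The blind forecast of 37.0 kcal/mol for the barrier in electronic energy above the minimum at the reactant end of the path at B3LYP-D3(BJ)/def2-SVP in the gas phase lies 5.8 kcal/mol over the calculated value.

Do C1-C6 and C4-C3 change together or one after the other? The blind forecast that C4-C3 would change before C1-C6 along the path does not hold: along the path C1-C6 and C4-C3 change together. C1-C6 and C4-C3 are about equally far along at the transition state. C1-C6 reaches half of its change at 44% of the stretch of the path in which the bonds change, and C4-C3 reaches half of its change at 45% of that stretch.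

Then the shape. The blind forecast that the path would run in one stage holds: the path runs in one stage.

The pair to read once more is C1-C6 and C4-C3. 73% into the stretch of the path in which the bonds change, the electronic energy at B3LYP-D3(BJ)/def2-SVP in the gas phase stands at 23.5 kcal/mol above the minimum at the reactant end of the path; C1-C6 is 2.39 Å long (bond order 0.15), C4-C3 is 2.37 Å long (0.16). The point at 73% of that stretch is not the path's end: its energy stands 23.5 kcal/mol above the minimum at the product end of the path. The calculation gives a reaction energy of 0.0 kcal/mol in electronic energy between the minima at the two ends of the path at B3LYP-D3(BJ)/def2-SVP in the gas phase.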